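`NC(=O)C[C@H:6]([OH:5])[CH3:9]`

Start with the reacting carbon as drawn: C6 carries a hydroxyl group through O5, the hydrogen H6, the methyl carbon C9 and a methylene group joined to the carbonyl carbon of a primary amide. So your reactant, `C[C@@H](O)CC(N)=O`, is a secondary alcohol and a primary amide in one molecule. One molecule goes in and two come out: `NC(=O)C[C@H:6]([OH:5])[CH3:9]>>NC(=O)C[C-:6]=[OH+:5].[CH4:9]`. Its class: steps of two public data sets, computed anew, in which bonds between the same elements form, break and change their order in the same pattern.

What has to happen at C6? Three of its four substituents take part, and you can read each change off the labels. C9-C6 breaks, so the methyl group parts from the chain. C6-H6 breaks as well. And where does H6 go? It goes to C9: C9-H6 forms. You have two bonds breaking and one forming, all in the same step. The carbon C9 carries three hydrogens in the reactant, and H6 is its fourth in the methane that leaves, `C`.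

What about O5? C6-O5 rises to a double bond as drawn. In the other product, `NC(=O)C[C-:6]=[OH+:5]`, C6 bears a formal negative charge and O5 a formal positive charge, and O5 keeps its own hydrogen. The methylene group stays on C6, and the amide group is drawn the same on both sides.

And the saddle point between these two ends? At the transition state, three of the four named atoms form a ring, and a bond that changes lies outside it.

Both barriers are electronic energies in the gas phase, counted from the minimum at the reactant end of the path, on geometries from B3LYP-D3(BJ)/def2-SVP. +0.2 kcal/mol: by so much this step's barrier moves from B3LYP/def2-SVP, 85.5 kcal/mol, to B3LYP-D3(BJ)/def2-SVP, 85.7 kcal/mol. Its class, 223 steps computed alike, has a median of -0.3 kcal/mol for that change, with eight of ten from -0.6 kcal/mol to +0.2 kcal/mol: this step lies at the upper edge of that span. A small median move, -0.3 kcal/mol: what counts on a next step of this class computed alike is the allowance, 0.5 kcal/mol around the barrier at B3LYP/def2-SVP with the median added: it held in eight of ten or more of these steps. For this step the sum is 85.2 kcal/mol and the barrier at B3LYP-D3(BJ)/def2-SVP 85.7 kcal/mol: 0.5 kcal/mol apart, within the allowance; with nothing added the two barriers lie 0.2 kcal/mol apart; this step is itself among the 223 steps counted.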